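`C[N:5]=[N+:6]=[N-:3].C[C:8]([N+](=O)[O-])=[CH2:4]>>C[N:5]1[N:6]=[N:3][CH2:4][C@:8]1(C)[N+](=O)[O-]`

`C=C[N:5]=[N+:6]=[N-:3].C[C:8]([N+](=O)[O-])=[CH2:4]>>C=C[N:5]1[N:6]=[N:3][CH2:4][C@@:8]1(C)[N+](=O)[O-]`

Each of the two reactions drawn here, read from left to right, is a 1,3-dipolar cycloaddition of an azide to an alkene.

The alkene is the same in both: C8 carries a methyl group and a nitro group, and a double bond joins it to the methylene carbon C4. The working part of the azide is the same too: a chain of three nitrogens, N5, N6 and N3, with N5 as the substituted end and N3 as the bare end. In the methyl member and the vinyl member alike, two bonds form, N5-C8 and N3-C4. Nothing leaves either molecule, and no bond breaks outright. C8-C4 drops to a single bond, and N5-N6 drops to a single bond. The one group that is changed sits on N5: a methyl group in the methyl member, a vinyl group in the vinyl member. N5 gains a bond in the reaction, so the changed group stands directly on a reacting atom. Each product is a triazoline, a five-membered ring of three nitrogens and two carbons: N5, N6, N3, C4 and C8. The ring has one double bond, between N6 and N3. C4 is now a ring methylene, and C8 holds its methyl and nitro groups beside N5. The vinyl member's product still has the carbon-carbon double bond of its vinyl group on N5.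

Electronic energy and the level B3LYP-D3(BJ)/def2-SVP apply to every barrier here; which barrier is the lower is said only for gaps over 1.0 kcal/mol; for either member a barrier is the height above the separated molecules; the geometries come from the gas phase for both media.

For the methyl member the barrier in the gas phase is 10.3 kcal/mol, for the vinyl member it is 12.3 kcal/mol: the methyl member has the lower barrier, by 2.0 kcal/mol.

In a conductor-like polarizable continuum model of acetonitrile the barrier is 12.6 kcal/mol for the methyl member and 13.6 kcal/mol for the vinyl member; at 1.0 kcal/mol apart the two are too close to call.

From the gas phase to the conductor-like model of acetonitrile the methyl member's barrier moves by +2.3 kcal/mol and the vinyl member's by +1.3 kcal/mol: the gap (the vinyl member's barrier less the methyl member's) goes from +2.0 kcal/mol to +1.0 kcal/mol and so moves by 1.0 kcal/mol.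

For the 490 pairs counted in this class, which 505 reactions make up, barriers move by 1.4 kcal/mol in the median, gaps by 0.5 kcal/mol, each taken without its sign; in eight of ten pairs the gap moves by 1.1 kcal/mol at most; where the gap is called in the gas phase, in 278 pairs, the order holds in the conductor-like model of acetonitrile in 228, turns in none and is too close to call in 50; the count takes in this pair too.

With a further pair of the class in view, take the gap in the gas phase as the estimate of the gap in the conductor-like model of acetonitrile, usually to within 1.1 kcal/mol; a single barrier is another matter: its median move, 1.4 kcal/mol, is at least twice the gap's, 0.5 kcal/mol; none of these numbers says how accurate the continuum model is.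

Worked on this pair: a move of 1.0 kcal/mol, within the allowance of 1.1 kcal/mol; the methyl member has the lower barrier in the gas phase; in the conductor-like model of acetonitrile the two are too close to call.

How often such an estimate holds was counted on some computed cases of the class; for further cases it may hold less often.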